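The bonds to be made and broken are read from the labels of the reaction as drawn, `C/[N+:4]([CH2-:5])=[CH:3]\C#N.O=[N+]([O-])[CH:1]=[CH2:7]>>C[N:4]1[CH2:5][CH2:7][C@@H:1]([N+](=O)[O-])[C@H:3]1C#N`: C3-C1 forms, C5-C7 forms, C1-C7 and C3-N4 each drop to a single bond, and no bond breaks.

The step drawn here, read from left to right, is a 1,3-dipolar cycloaddition of an azomethine ylide to an alkene.

Taken one molecule at a time, the structures show what stands at each reacting atom. The ylide is `C/[N+:4]([CH2-:5])=[CH:3]\C#N`. Its three reacting atoms form the chain C5, N4, C3. C5 is a methylene end and is drawn with a formal negative charge. N4, the central atom of the chain, is drawn with a formal positive charge and carries a methyl group. A single bond joins it to C5, and a double bond joins it to C3. C3 holds one hydrogen and a cyano group.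

The alkene is `O=[N+]([O-])[CH:1]=[CH2:7]`. Its two reacting atoms are the doubly bonded carbons C1 and C7. C1 holds one hydrogen and a nitro group, while C7 is a terminal methylene carbon that bears no substituent.

The pairing of the ends is fixed by the labels. C3, the carbon with the cyano group, is joined to C1, the carbon with the nitro group. C5 is joined to C7, so each new bond has one atom from each molecule, and the two methylene carbons become neighbours, as do the two substituted carbons.

The product is `C[N:4]1[CH2:5][CH2:7][C@@H:1]([N+](=O)[O-])[C@H:3]1C#N`. Its five-membered ring runs N4, C5, C7, C1, C3 and back to N4. The methyl group stays on N4, the nitro group on C1 and the cyano group on C3. C1 and C3 each keep one hydrogen and are drawn as stereocentres. The formal charges at N4 and C5 are gone, and the charges left in the drawing are those within the nitro group. C5-N4 is drawn as a single bond on both sides of the arrow. The transition state of this step has the endo shape.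

Energies are electronic, at B3LYP-D3(BJ)/def2-SVP in the gas phase, counted from the complex of the two partners; how far a bond has come means the share made of its change in Wiberg bond order between the path's two ends.

This step's barrier is 0.6 kcal/mol and its reaction energy -43.1 kcal/mol.

At the saddle point C3-C1 measures 2.65 Å (bond order 0.14) and C5-C7 measures 2.36 Å (bond order 0.28).

14%: so far, on the mean, the two forming bonds have come at the saddle point; over 258 steps of the class, computed alike, the median is 27%, and the middle eight tenths run from 20% to 30%: this step lies under the lower end of that span.

Halved at the median of their reaction energies, -43.0 kcal/mol, these steps show a median of 26% at the saddle points of the more downhill half and of 27% in the other half: within a point of each other: in this class the two halves do not part; this step is of the more downhill half.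

Its class beside two others computed alike, in the order of their median reaction energies; each gives that median and the median of how far the bonds have come at the saddle points: this step's own class, 258 steps: -43.0 kcal/mol, 27%; 195 steps of the kind a rearrangement of an isocyanide to a nitrile: -19.3 kcal/mol, 61%; 128 steps of the kind a loss of dihydrogen from a five-membered ring (a 1,4-elimination across the ring): +10.1 kcal/mol, 47%.

A next step of this step's class has 7 points to allow for around the class's median: eight of ten or more of its steps keep within that. For steps of this kind the more reliable ωB97M-V/def2-TZVP puts the reaction energy about 9 kcal/mol lower than B3LYP-D3(BJ)/def2-SVP does, which would make it about -52 kcal/mol for this step. At ωB97M-V/def2-TZVP the median reaction energy for this step's class would be about -52 kcal/mol in place of -43.0 kcal/mol.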